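Start with what sits on the reacting atoms. In the six-membered ring of `FC(F)(F)O[c:6]1nc[cH:9][n:8][n:3]1`, C6 carries a trifluoromethoxy group and has N3 next to it, while C9 carries a hydrogen and has N8 next to it; N3 and N8 are bonded to each other. In `[CH:7]#[C:5]C(C)(C)OC(F)(F)F`, C7 is the alkyne end with its hydrogen, and C5 carries a quaternary carbon that holds two methyl groups and a second trifluoromethoxy group. The whole step as drawn: `FC(F)(F)O[c:6]1nc[cH:9][n:8][n:3]1.CC(C)(OC(F)(F)F)[C:5]#[CH:7]>>CC(C)(OC(F)(F)F)[c:5]1[cH:9]cn[c:6](OC(F)(F)F)[cH:7]1.[N:8]#[N:3]`. C6-C7 and C9-C5 form, and C6-N3 and N8-C9 break, so C6 and C9 are joined through the two former alkyne carbons, and N3 and N8 leave as dinitrogen.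

The saddle point and the minima on both sides were optimised at B3LYP-D3(BJ)/def2-SVP, and every other level here is a single point on those geometries. As drawn, from left to right, this step is a Diels-Alder reaction of a triazine or pyridazine with an alkyne in which dinitrogen leaves in the same kinetic step. From the saddle point the path followed at this level leads down to the aromatic ring and dinitrogen and passes the bicyclic adduct's geometry without stopping at a minimum.

Open questions: how high is this saddle point above the separated molecules at each level, how far does that number differ from level to level, and what does each level give for the reaction energy?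

Before any numbers: unless something else is named, an energy here is an electronic energy at B3LYP-D3(BJ)/def2-SVP in the gas phase and a barrier is counted from the separated molecules. The step has a 16.2 kcal/mol barrier above the separated molecules, in electronic energy at B3LYP-D3(BJ)/def2-SVP in the gas phase. This is my reference for the shifts below. With a different basis set on the same functional, the calculation gives a 14.9 kcal/mol barrier above the separated molecules, in electronic energy at B3LYP-D3(BJ)/6-31G(d)//B3LYP-D3(BJ)/def2-SVP in the gas phase. A different functional brings a 17.6 kcal/mol barrier above the separated molecules, in electronic energy at PBE0-D3(BJ)/def2-TZVP//B3LYP-D3(BJ)/def2-SVP in the gas phase. Another one brings a 21.4 kcal/mol barrier above the separated molecules, in electronic energy at M06-2X/def2-TZVP//B3LYP-D3(BJ)/def2-SVP in the gas phase. The final functional comes with two basis sets. With the first of them there is a 19.3 kcal/mol barrier above the separated molecules, in electronic energy at ωB97X-D/def2-SVP//B3LYP-D3(BJ)/def2-SVP in the gas phase. With the second there is a 21.5 kcal/mol barrier above the separated molecules, in electronic energy at ωB97X-D/6-311+G(d,p)//B3LYP-D3(BJ)/def2-SVP in the gas phase.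

Now the reaction energies, in the same order. The starting entry is a -103.3 kcal/mol reaction energy between the separate, relaxed molecules of the two sides, in electronic energy at B3LYP-D3(BJ)/def2-SVP in the gas phase. Beside it stands a -103.2 kcal/mol reaction energy between the separate, relaxed molecules of the two sides, in electronic energy at B3LYP-D3(BJ)/6-31G(d)//B3LYP-D3(BJ)/def2-SVP in the gas phase. Next comes a -102.5 kcal/mol reaction energy between the separate, relaxed molecules of the two sides, in electronic energy at PBE0-D3(BJ)/def2-TZVP//B3LYP-D3(BJ)/def2-SVP in the gas phase. Then there is a -103.8 kcal/mol reaction energy between the separate, relaxed molecules of the two sides, in electronic energy at M06-2X/def2-TZVP//B3LYP-D3(BJ)/def2-SVP in the gas phase. The final pair opens with a -105.8 kcal/mol reaction energy between the separate, relaxed molecules of the two sides, in electronic energy at ωB97X-D/def2-SVP//B3LYP-D3(BJ)/def2-SVP in the gas phase. It closes with a -105.2 kcal/mol reaction energy between the separate, relaxed molecules of the two sides, in electronic energy at ωB97X-D/6-311+G(d,p)//B3LYP-D3(BJ)/def2-SVP in the gas phase.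

Now the shifts of the barrier, level by level. To begin, with B3LYP-D3(BJ)/def2-SVP as the reference, B3LYP-D3(BJ)/6-31G(d)//B3LYP-D3(BJ)/def2-SVP gives a barrier, counted from the separated molecules, that is 1.3 kcal/mol lower, in electronic energy in the gas phase. Next, with B3LYP-D3(BJ)/def2-SVP as the reference, PBE0-D3(BJ)/def2-TZVP//B3LYP-D3(BJ)/def2-SVP gives a barrier, counted from the separated molecules, that is 1.4 kcal/mol higher, in electronic energy in the gas phase. Then, with B3LYP-D3(BJ)/def2-SVP as the reference, M06-2X/def2-TZVP//B3LYP-D3(BJ)/def2-SVP gives a barrier, counted from the separated molecules, that is 5.2 kcal/mol higher, in electronic energy in the gas phase. For the final pair, with B3LYP-D3(BJ)/def2-SVP as the reference, ωB97X-D/def2-SVP//B3LYP-D3(BJ)/def2-SVP gives a barrier, counted from the separated molecules, that is 3.1 kcal/mol higher, in electronic energy in the gas phase. And with B3LYP-D3(BJ)/def2-SVP as the reference, ωB97X-D/6-311+G(d,p)//B3LYP-D3(BJ)/def2-SVP gives a barrier, counted from the separated molecules, that is 5.3 kcal/mol higher, in electronic energy in the gas phase.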